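A: What does it cost this radical carbon to bond to its own side chain? The step as drawn: `[CH2:4]=[CH:5]COc1[c:9]c(nc(S(=O)(c2ccc(cc2)C)=O)c1)OC>>C1Oc2[c:9](c(OC)nc(c2)S(=O)(c2ccc(C)cc2)=O)[CH2:4][CH:5]1`

B: Which bonds change?

A: One bond forms, C4-C9. C9 is the ring carbon that carries no substituent, and C4 is the methylene end of the allyl group. C4-C5 turns into a single bond, and in the product C5 bears the unpaired electron.

B: What stands next to C9?

A: On one side, the ring carbon with the methoxy group; on the other, the ring carbon with the allyl ether oxygen. The tolylsulfonyl group stands on the second carbon beside the ring nitrogen.

B: Name the step.

A: As drawn, the step is a closure of a six-membered ring by an aryl radical at an allyl group.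

B: At the saddle point, how long are C4-C9 and C4-C5?

A: The computed structure shows a C4-C9 separation of 2.33 Å at the saddle point, beside a C4-C5 distance of 1.35 Å at the saddle point.

B: And on either side of the saddle point?

A: The computation yields a C4-C5 length of 1.32 Å at the reactant end, and C4-C9 measuring 1.50 Å at the path's product end, with C4-C5 measuring 1.48 Å at the product end.

B: Now the cost. What energies do we use?

A: Both energies and geometries were produced by OrbMol v2 (a neural network potential). For what comes now, barriers start from the reactant-side minimum, in gas-phase free energy (1 atm, 298 K, low modes treated after Grimme).

B: How high is the closure, then?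

A: It has a barrier that comes to 4.9 kcal/mol. The path started from one starting conformer.

B: And where does the step finish?

A: It comes with a reaction energy of -40.3 kcal/mol between the two end minima. The potential was built to copy ωB97M-V with def2-TZVPD.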